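Bonds to break in `CC(=O)Oc1ccccc1-[n:7]1[n:1][n:9][c:5](C)[n:8]1>>CC(=O)Oc1ccccc1[N-:7][N+:8]#[C:5]C.[N:1]#[N:9]`: C5-N9 and N7-N1. Nothing new gets connected, since every pair of atoms bonded on the right is already bonded on the left. Reading the reactant, the five-membered ring runs N7, N1, N9, C5, N8 and closes back on N7. N7 carries the benzene ring, whose neighbouring ring carbon bears the ester group, and C5 carries the methyl group. Cutting the two bonds splits the ring into two pieces. N1 and N9 leave as `N#N`, joined by a triple bond as drawn. N7, N8 and C5 stay on the aryl group in `C[C:5]#[N+:8][N-:7]c1ccccc1OC(C)=O`, drawn with a formal minus on N7, a formal plus on N8 and a triple bond between N8 and C5.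

The step drawn here, read from left to right, is a loss of dinitrogen from a 2,5-disubstituted tetrazole to a nitrile imine.

The saddle point and the minima on both sides were optimised at B3LYP-D3(BJ)/def2-SVP in the gas phase. Every other level here is a single point on those geometries. Open questions for later me: how high is the saddle point above the reactant, what does each other level do to that number, and where do the separated products end up against the reactant?

Convention for these notes: barriers are counted from the reactant at its lowest located minimum; unless something else is named they are given in electronic energy, in the gas phase, at B3LYP-D3(BJ)/def2-SVP.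

Shifts before barriers. Two basis-set swaps come first.

Going from B3LYP-D3(BJ)/def2-SVP to B3LYP-D3(BJ)/6-31G(d)//B3LYP-D3(BJ)/def2-SVP, in electronic energy in the gas phase, lowers the barrier, counted from the reactant at its lowest located minimum, by 1.1 kcal/mol. Next swap: going from B3LYP-D3(BJ)/def2-SVP to B3LYP-D3(BJ)/def2-TZVP//B3LYP-D3(BJ)/def2-SVP, in electronic energy in the gas phase, lowers the barrier, counted from the reactant at its lowest located minimum, by 3.5 kcal/mol.

Then a swap of both functional and basis set: going from B3LYP-D3(BJ)/def2-SVP to M06-2X/def2-TZVP//B3LYP-D3(BJ)/def2-SVP, in electronic energy in the gas phase, raises the barrier, counted from the reactant at its lowest located minimum, by 6.0 kcal/mol.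

Now the barriers themselves, in that same order of levels, with the starting point of the shifts at the head of the list: the barrier in electronic energy above the reactant at its lowest located minimum in the gas phase, always with the saddle point and the minima on both sides as optimised at B3LYP-D3(BJ)/def2-SVP, comes to 38.0 kcal/mol at B3LYP-D3(BJ)/def2-SVP, 36.9 kcal/mol at B3LYP-D3(BJ)/6-31G(d), 34.5 kcal/mol at B3LYP-D3(BJ)/def2-TZVP and 44.0 kcal/mol at M06-2X/def2-TZVP.

Reaction energies get their own paragraph, the reactant set against the two separated products. The starting entry is a reaction energy of 20.0 kcal/mol in electronic energy between the separate, relaxed molecules of the two sides at B3LYP-D3(BJ)/def2-SVP in the gas phase. The two basis-set swaps bring a reaction energy of 21.8 kcal/mol in electronic energy between the separate, relaxed molecules of the two sides at B3LYP-D3(BJ)/6-31G(d)//B3LYP-D3(BJ)/def2-SVP in the gas phase and a reaction energy of 13.2 kcal/mol in electronic energy between the separate, relaxed molecules of the two sides at B3LYP-D3(BJ)/def2-TZVP//B3LYP-D3(BJ)/def2-SVP in the gas phase. With both functional and basis set swapped, the entry is a reaction energy of 16.1 kcal/mol in electronic energy between the separate, relaxed molecules of the two sides at M06-2X/def2-TZVP//B3LYP-D3(BJ)/def2-SVP in the gas phase.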